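`[N-:8]=[N+:7]=[O:9].CC(C)(C)OC(=O)[C:1](C)=[CH2:4]>>CC(C)(C)OC(=O)[C@@:1]1(C)[N:8]=[N:7][O:9][CH2:4]1`

`[N-:8]=[N+:7]=[O:9].CC(C)(C)O[C:1](C)=[CH2:4]>>CC(C)(C)O[C@:1]1(C)[N:8]=[N:7][O:9][CH2:4]1`

Read from left to right, both reactions drawn here are of one class: each is a 1,3-dipolar cycloaddition of nitrous oxide to an alkene.

The tert-butoxycarbonyl member and the tert-butoxy member share one partner, nitrous oxide, a chain of three atoms with N8 at one end, N7 in the middle and O9 at the other end; N8 carries a formal negative charge and N7 a formal positive charge. The other partner in each member is an alkene with a double bond between C4 and C1. C4 is a methylene end, and C1 carries a methyl group and one further group. In both reactions two bonds form, O9-C4 and N8-C1. C4-C1 drops to a single bond, and O9-N7 drops to a single bond. No atom leaves either molecule. The one group that is changed is the further group on C1: a tert-butoxycarbonyl group in the tert-butoxycarbonyl member, bonded to C1 through its carbonyl carbon, and a tert-butoxy group in the tert-butoxy member, bonded to C1 through its ether oxygen. This group sits directly on a reacting atom, the one that takes up the new bond to N8. Each product is a ring of five atoms, C1, N8, N7, O9 and C4, with N8 and N7 joined by a double bond. In the ring, C1 holds the methyl group and the changed group.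

Every barrier below is an electronic energy in the gas phase; a barrier means, for both members, the height above the separated molecules; gaps of 1.0 kcal/mol or less are left uncalled; one set of geometries, from B3LYP-D3(BJ)/def2-SVP, serves both levels.

The tert-butoxycarbonyl member's barrier stands at 23.4 kcal/mol and the tert-butoxy member's at 28.1 kcal/mol at B3LYP-D3(BJ)/def2-SVP; the gap is 4.7 kcal/mol, and the lower barrier is the tert-butoxycarbonyl member's.

At ωB97M-V/def2-TZVP the calculation gives 28.1 kcal/mol for the tert-butoxycarbonyl member and 34.1 kcal/mol for the tert-butoxy member; the tert-butoxycarbonyl member's is the lower by 6.0 kcal/mol.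

The change from B3LYP-D3(BJ)/def2-SVP to ωB97M-V/def2-TZVP moves the tert-butoxycarbonyl member's barrier by +4.7 kcal/mol and the tert-butoxy member's by +6.0 kcal/mol; with its sign, as the tert-butoxy member's barrier less the tert-butoxycarbonyl member's, the gap reads +4.7 kcal/mol and then +6.0 kcal/mol: a move of 1.3 kcal/mol.

Over 214 counted pairs, made of 201 reactions of this class, 5.4 kcal/mol is the median size of a barrier's move and 0.4 kcal/mol that of a gap's; eight of ten gaps move by 0.9 kcal/mol or less; counted over the 120 pairs whose gap is called at B3LYP-D3(BJ)/def2-SVP: the same order at ωB97M-V/def2-TZVP in 100, the other order in none, too close to call in 20; this pair is among those counted.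

For a further pair of this class, carry the gap over from B3LYP-D3(BJ)/def2-SVP to ωB97M-V/def2-TZVP unchanged and allow 0.9 kcal/mol, which covers eight cases of ten; the barriers themselves move at least twice as far: 5.4 kcal/mol in the median against 0.4 kcal/mol; the 0.9 kcal/mol comes from the spread of the gaps' moves and says nothing of the error of either level.

For this pair the gap's move is 1.3 kcal/mol: beyond the 0.9 kcal/mol that covers eight cases of ten; and the order stands: the lower barrier is the tert-butoxycarbonyl member's at B3LYP-D3(BJ)/def2-SVP and at ωB97M-V/def2-TZVP.

How often such an estimate holds was counted on some computed cases of the class; for further cases it may hold less often.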